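Two bonds have to change in `COc1ccccc1[N+:2]([BH3-:6])=[CH2:3]>>COc1ccccc1[N:2]([BH2:6])[CH3:3]`: H6-C3 has to be made and B6-H6 has to be broken. As drawn, from left to right, this step is a hydride shift from boron to carbon in the Lewis adduct of a borane and an imine. The step starts from the Lewis adduct of the borane and the imine, and the B-N bond stays; the saddle point and the path are computed here for that adduct alone, in the gas phase. The reactant carries a formal positive charge on N2 and a formal negative charge on B6, and the molecule as a whole is neutral. N2 has three partners: the benzene ring, B6 and C3, with C3 joined through a double bond. C3 is a methylene end, bearing two hydrogens and nothing else. B6 holds three hydrogens, H6 among them, and N2 is its fourth partner. The benzene ring has a methoxy group on the carbon next to the one bonded to N2. H6 passes from B6 to C3, and N2-C3 drops to a single bond. The product has no formal charges. C3 is a methyl group on N2, with H6 as its third hydrogen. B6 is left with two hydrogens and N2, three partners in place of four. Barriers are heights above the reactant at its lowest located minimum; the geometries are those optimised in the gas phase, and a solvent model enters by single-point energies on them; every barrier here is an electronic energy at B3LYP-D3(BJ)/def2-SVP. In the gas phase this step's barrier is 27.0 kcal/mol; in a conductor-like polarizable continuum model of toluene it is 28.8 kcal/mol: the change of medium shifts the barrier by +1.8 kcal/mol. Taking the 108 counted steps of the class together, the shift of the barrier has +1.4 kcal/mol as its median and +1.0 kcal/mol to +1.8 kcal/mol as the span of eight in ten; this step belongs to those counted and lies at the upper edge of that span. As for a further step of this class, add 1.4 kcal/mol to its barrier in the gas phase to estimate the one in the conductor-like model of toluene, in most cases within 0.4 kcal/mol, the farthest that the span runs from its median; the margin is as wide as the shift scatters in the class and says nothing of a model's accuracy. Worked through for this step, 27.0 kcal/mol plus 1.4 kcal/mol equals 28.4 kcal/mol; computed in the conductor-like model of toluene, the barrier is 28.8 kcal/mol, and that leaves 0.4 kcal/mol, inside the margin; with nothing added the gap would be 1.8 kcal/mol.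

How often such an estimate holds was counted on some computed cases of the class; for further cases it may hold less often.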